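What happens to the atoms in this step, and what barrier belongs to it?

Let us begin with the groups, in the reaction as drawn: `O=c1o[cH:1][cH:3][cH:2][c:8]1C(F)(F)F.c1csc([C:4]#[CH:5])c1>>O=C1O[C@H:1]2[CH:3]=[CH:2][C@:8]1(C(F)(F)F)[C:4](c1cccs1)=[CH:5]2`. The step drawn here, read from left to right, is a Diels-Alder reaction of a 2-pyrone with an alkyne. The pyrone, `O=c1o[cH:1][cH:3][cH:2][c:8]1C(F)(F)F`, is a six-membered ring of five carbons and one oxygen, with a carbonyl group on the carbon beside that oxygen. C1 stands on the other side of the ring oxygen and bears one hydrogen. C8 stands next to the carbonyl carbon and bears the trifluoromethyl group. Between them lie C3 and C2, each with one hydrogen. Write the ring with localised bonds, and C3-C1 and C8-C2 are its two carbon-carbon double bonds, joined by the single bond C2-C3.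

The alkyne, `[CH:5]#[C:4]c1cccs1`, is a terminal one: C5 bears a hydrogen, and C4 bears a thiophene ring, attached through the ring carbon next to the sulfur. As drawn, the substituted end of the alkyne, C4, meets C8, the carbon with the trifluoromethyl group, and C5 meets C1.

Two bonds form: C8-C4 and C1-C5. C3-C1 and C8-C2 each drop to a single bond, and C2-C3 rises to a double bond. The triple bond C4-C5 becomes a double bond.

The product, `O=C1O[C@H:1]2[CH:3]=[CH:2][C@:8]1(C(F)(F)F)[C:4](c1cccs1)=[CH:5]2`, holds a new carbon ring through C1, C3, C2, C8, C4 and C5, and the ring oxygen and carbonyl group span C1 and C8 as a bridge. C1 now bears the ring oxygen, C3, C5 and its hydrogen; C8 bears the carbonyl carbon, C2, C4 and the trifluoromethyl group. C4 keeps the thiophene ring and C5 its hydrogen.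

The geometries come from B3LYP-D3(BJ)/def2-SVP; the barriers, electronic energies in the gas phase, count from the separated molecules. At B3LYP-D3(BJ)/def2-SVP this step's barrier is 14.1 kcal/mol, at B3LYP-D3(BJ)/def2-TZVP 18.1 kcal/mol: a move by +4.0 kcal/mol. Over 163 steps of the class, computed alike, that change has a median of +3.7 kcal/mol; its middle eight tenths run from +2.9 kcal/mol to +4.6 kcal/mol: this step lies inside that span. The barrier at B3LYP-D3(BJ)/def2-SVP with the class's median added came within 0.9 kcal/mol of the barrier at B3LYP-D3(BJ)/def2-TZVP in eight of ten or more of these steps: allow for as much on a next step of the class. For this step too the sum came within the allowance: 17.8 kcal/mol, 0.3 kcal/mol from its barrier at B3LYP-D3(BJ)/def2-TZVP; without the median added the miss is 4.0 kcal/mol; this step is one of the 163 steps counted.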